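The question is how the reaction `C[C@@H:9]1[CH:8]=[C:6](c2ccccc2Cl)[CH2:1][N:7]=[N:4]1>>C/[CH:9]=[CH:8]\[C:6](c1ccccc1Cl)=[CH2:1].[N:7]#[N:4]` runs along its path and how high its barrier is.

The reactant is a six-membered ring that holds four carbons and two adjacent nitrogens. Going round it, N4 carries a double bond to N7, N7 is bonded to the methylene carbon C1, C1 is bonded to C6, C6 carries a double bond to C8, C8 is bonded to C9, and C9 is bonded back to N4. C9 is a stereocentre and bears the methyl group. C6 bears the chlorophenyl group. C8 and C9 each carry one hydrogen, and C1 carries two.

The step drawn here, read from left to right, is a retro-Diels-Alder loss of dinitrogen from a 3,6-dihydropyridazine to a diene.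

The right-hand side holds two species: the open-chain diene, whose four-carbon chain runs C9, C8, C6, C1, and dinitrogen, made of N7 and N4. The methyl group stays on C9 and the chlorophenyl group stays on C6. The drawing fixes the bond changes. C9-N4 breaks and C1-N7 breaks. C9-C8 rises to a double bond, C6-C1 rises to a double bond, and C8-C6 drops to a single bond. N7-N4 becomes the triple bond of dinitrogen.

The bond orders are of Wiberg's kind, in the IAO basis and the charges are IAO charges. Energies are given in electronic energy at B3LYP-D3(BJ)/def2-SVP in the gas phase, unless something else is named, and a barrier is counted from the minimum at the reactant end of the path.

The atoms to watch are C9, N4, C1 and N7: at 1% of the stretch of the path in which the bonds change the electronic energy at B3LYP-D3(BJ)/def2-SVP in the gas phase is 3.3 kcal/mol above the minimum at the reactant end of the path, with C9-N4 at 1.56 Å (bond order 0.89), C1-N7 at 1.54 Å (0.92).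

Where does the transition state lie? The transition state comes at 32% of the stretch of the path in which the bonds change. Judged by how far the bond changes have come, the transition state is central.

How high is the barrier? The calculation finds a barrier in electronic energy above the minimum at the reactant end of the path at B3LYP-D3(BJ)/def2-SVP in the gas phase that comes to 12.9 kcal/mol. Beside it stands a barrier in electronic energy above the minimum at the reactant end of the path at ωB97M-V/def2-TZVP//B3LYP-D3(BJ)/def2-SVP in the gas phase that comes to 16.3 kcal/mol.

How many stages does the path have? Along the path the bonds change in one stage.

Do C9-N4 and C1-N7 change together or one after the other? Along the path C9-N4 and C1-N7 change together.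

How far has each of the two come at the transition state? C9-N4 and C1-N7 are about equally far along at the transition state.

Where does each reach the midpoint of its change? C9-N4 reaches half of its change at 36% of the stretch of the path in which the bonds change, and C1-N7 reaches half of its change at 38% of that stretch.

The bonds to look at next are again C9-N4 and C1-N7: at 49% of the stretch of the path in which the bonds change the electronic energy at B3LYP-D3(BJ)/def2-SVP in the gas phase is 7.8 kcal/mol above the minimum at the reactant end of the path, with C9-N4 at 2.04 Å (bond order 0.31), C1-N7 at 2.00 Å (0.34).

The point at 49% of that stretch is not the path's end: its energy stands 39.3 kcal/mol above the minimum at the product end of the path. The calculation gives a reaction energy of -31.5 kcal/mol in electronic energy between the minima at the two ends of the path at B3LYP-D3(BJ)/def2-SVP in the gas phase.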